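`C/[CH:2]=[CH:4]/[CH:9]=[CH2:1].C=C[CH:3]=[O:7]`

What does it do to this ring closure when the methyl group on C2 of the diene is exchanged for an acetoxy group?

Let us start from the drawings. The two dienes are `[CH2:1]=[CH:9]/[CH:4]=[CH:2]/C` and `[CH2:1]=[CH:9]/[CH:4]=[CH:2]/OC(C)=O`, and each meets the carbonyl of `C=C[CH:3]=[O:7]`. In both, the C1-C3 bond forms at the bare methylene end of the diene, and the C2-O7 bond forms at the other end. The group we vary stands on C2. It sits directly on an atom that gains a bond, and nothing else in the pair differs. In both members the reacting atoms form a ring of six atoms at the transition state, on an exo path.

From the structures, the forecaster reasoned that the carbonyl carbon C3 would need electron density at C1. The forecaster expected an oxygen on C2 to push density through the diene onto C1, and to do so more strongly than a methyl group would. It reasoned that the ester would pull on that oxygen and withdraw from C2, but that the net push would still exceed the methyl group's donation. The forecaster thought that the two oxygens on C2 would also help the C2-O7 bond as it formed. The forecaster concluded that the acetoxy member would have the lower barrier, and it guessed a figure for the gap.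

Barriers are counted from the separated molecules; unless something else is named they are given in electronic energy, in the gas phase, at ωB97M-V/def2-TZVP//B3LYP-D3(BJ)/def2-SVP. The blind forecast that the acetoxy member would have the lower barrier holds: the barrier in electronic energy above the separated molecules at ωB97M-V/def2-TZVP//B3LYP-D3(BJ)/def2-SVP in the gas phase for the methyl member, 25.1 kcal/mol, is higher than that for the acetoxy member, 21.9 kcal/mol. In the calculation, the barrier in electronic energy above the separated molecules at ωB97M-V/def2-TZVP//B3LYP-D3(BJ)/def2-SVP in the gas phase of the acetoxy member lies 3.2 kcal/mol below that of the methyl member. The blind forecast of 2.0 kcal/mol for the gap by which the acetoxy member would lie below the other, both barriers taken in electronic energy above the separated molecules at ωB97M-V/def2-TZVP//B3LYP-D3(BJ)/def2-SVP in the gas phase, came out 1.2 kcal/mol too small, which counts as a hit.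

Now let us look at each transition state, atom by atom. Charges are IAO charges and bond orders are Wiberg bond orders in the IAO basis, at B3LYP-D3(BJ)/def2-SVP. Begin at C2, the atom that carries the varied group: the charge on C2 at the transition state of the methyl member, 0.04 e, is more negative than that at the transition state of the acetoxy member, 0.20 e. Then comes C1, the methylene end, with a charge of -0.29 e on C1 at the transition state of the methyl member beside a charge of -0.31 e on C1 at the transition state of the acetoxy member. Now turn to the C1-C3 and C2-O7 bonds and the carbonyl atoms C3 and O7: the two members are about the same in the mean share of their change in bond order that the two forming bonds have made, the charge on C3, the charge on O7 and the synchronicity, all at the transition state. As for the place on the path, the transition state is central in both members.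

Where does the step end? The reaction energy in electronic energy between the separate, relaxed molecules of the two sides at ωB97M-V/def2-TZVP//B3LYP-D3(BJ)/def2-SVP in the gas phase for the methyl member, -24.4 kcal/mol, is higher than that for the acetoxy member, -29.9 kcal/mol. A second pair of barriers closes the comparison: the barrier in electronic energy above the separated molecules at B3LYP-D3(BJ)/def2-SVP in the gas phase for the methyl member, 20.5 kcal/mol, is higher than that for the acetoxy member, 16.5 kcal/mol.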